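What does this thiolate do to the substrate, and how large is the barrier?

Look at the drawing before anything else: `O=[C:3](/[CH:5]=[CH:4]/c1ccoc1)N1C(=O)C(=CCC1)Cl.O(C)C(=O)C[S-:1]>>COC(C[S:1][C@@H:4](c1ccoc1)/[CH:5]=[C:3](/[O-])N1CCC=C(Cl)C1=O)=O`. On the left stand the substrate and the thioglycolate thiolate. In the substrate, C4 carries the furan ring and is double-bonded to C5. C3 carries an oxygen and the nitrogen of a six-membered ring. That nitrogen also bears a ring carbonyl group, and a chlorine sits on the ring carbon next to that carbonyl. In the thiolate, S1 bears the negative charge and sits on a methylene group attached to the ester group.

Now compare the two sides. One bond forms, C4-S1. C5-C4 becomes a single bond, C3-C5 becomes a double bond and the bond from C3 to its oxygen becomes a single bond. The oxygen on C3 carries the negative charge in the product.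

In kind, the step is a conjugate addition of a thiolate to an unsaturated carbonyl compound.

From the structures one would expect the nitrogen to give little of its lone pair to C3, and that would make the acceptor noticeably electrophilic. The forecaster expected some resistance from the furan ring, since its conjugation with the double bond would be lost. The thiolate should be slightly tempered by its ester group but strongly nucleophilic. The forecaster pictured the two partners as strongly bound in the gas phase, and it reasoned that the gas phase would help keep the barrier down. The forecaster judged the addition to be about thermoneutral or mildly exothermic, and it expected an early to intermediate transition state. Sulfur's large radius and diffuse charge should favour a long forming bond.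

Now for the transition state. GFN2-xTB provided charges and Wiberg bond orders. For the bond that forms, the computation yields C4-S1 measuring 2.55 Å in the transition structure and C4-S1 with a bond order of 0.31. On that distance, the guess of 2.45 Å for C4-S1 is 0.10 Å shorter than the calculated value. The two carbon-carbon bonds beside it carry C5-C4 with a bond order of 1.51 and C3-C5 with a bond order of 1.19.

Which partner gives electrons? The thioglycolate thiolate has given up electron density at the transition state, and the substrate has taken up electron density at the transition state. On the far side of the saddle point, the optimised structure shows C4-S1 at 1.89 Å at the product end of the path.

How high is the climb?

The source of both energies and geometries is a neural network potential named OrbMol v2. The potential was fitted to ωB97M-V with def2-TZVPD. Geometries and energies both include a correction from a small network taught on similar steps at the potential's target DFT level.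

The scale is gas-phase electronic energy, from the complex of both partners.

This step has a barrier that comes to 17.2 kcal/mol. The blind forecast of 7.0 kcal/mol for the barrier lies 10.2 kcal/mol under the calculated value. Where does the step finish? The calculation reports a 7.6 kcal/mol reaction energy from the first minimum to the last. At this level, and measured from the complex, the step is uphill, so the guess of an about thermoneutral or mildly exothermic addition did not hold. The start is one located arrangement of the partners, in one conformer, which need not be the lowest.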